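`C=N[C:7](=C)[C:1]#[N:4]`

C7 is the atom to look at: it carries a cyano group, a methylene end and a nitrogen, in `C=N[C:7](=C)[C:1]#[N:4]>>C=N[C:7](=C)[N+:4]#[C-:1]`. The bonds that change in this step: a carbon-nitrogen bond forms and a carbon-carbon bond breaks; the members of its class, steps that start from one molecule, drawn from two public data sets and recomputed here, share this pattern. Membership goes by the changing bonds and by which of them share an atom, not by what else the molecule bears; the largest member has 10 non-hydrogen atoms.

The reactant is an open chain of six non-hydrogen atoms with one branch point, at C7. C1 is tied to C7 by a single bond and to N4 by a triple bond. N4 is the end atom of the cyano group, bonded to C1 alone, and the reactant has no formal charges. C7 holds one methylene end by a double bond. The nitrogen next to C7 is an imine nitrogen, and it holds the other methylene end by a double bond of its own. Each methylene end has two hydrogens. The reacting atoms are C7, C1 and N4, and all three belong to one unit of the chain. C7-C1 breaks and C7-N4 forms in the same step. The product, `[C-:1]#[N+:4][C:7](=C)N=C`, is an isocyanide and an isomer of the reactant: C7 now bears N4 where it bore C1, N4 carries a formal positive charge, and C1, now the end atom and bonded to N4 alone, carries a formal negative charge.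

The geometries come from B3LYP-D3(BJ)/def2-SVP; the barriers, electronic energies in the gas phase, count from the minimum at the reactant end of the path. -0.3 kcal/mol: by so much this step's barrier moves from M06-2X/def2-TZVP, 52.2 kcal/mol, to ωB97M-V/def2-TZVP, 51.9 kcal/mol. Over 297 steps of the class, computed alike, that change has a median of -0.6 kcal/mol; its middle eight tenths run from -1.4 kcal/mol to +2.3 kcal/mol: this step lies inside that span. A median move of -0.6 kcal/mol is less than the scatter around it: the allowance counts for more than the median; take the barrier at M06-2X/def2-TZVP of a next step computed alike and add the median of its class; the barrier at ωB97M-V/def2-TZVP should lie within 2.9 kcal/mol of that: of the steps counted, eight of ten or more bear that out. This step itself: 52.2 kcal/mol at M06-2X/def2-TZVP against 51.9 kcal/mol at ωB97M-V/def2-TZVP, 0.3 kcal/mol apart; with the median added 51.6 kcal/mol, 0.3 kcal/mol apart: within the allowance. The 297 steps counted include this step.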